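`C[CH:5]=[CH2:4].C[CH2:2][NH:6]N`

Two bonds have to be made here, C5-H2 and C4-H6, and two have to be broken, H2-C2 and H6-N6. The reaction as drawn is `C[CH:5]=[CH2:4].C[CH2:2][NH:6]N>>C/[CH:2]=[N:6]\N.C[CH2:5][CH3:4]`. On the left stand the alkene `[CH2:4]=[CH:5]C` and the hydrazine `C[CH2:2][NH:6]N`. The hydrazine gives up H2 from C2, the carbon carrying the methyl group, and H6 from N6, the nitrogen joined to C2 and to the amino nitrogen. The alkene takes both up: H2 lands on C5, the carbon bearing its methyl group, and H6 lands on C4, the methylene end. C5-C4 drops to a single bond, and C2-N6 rises to a double bond. The right side holds the hydrazone `C/[CH:2]=[N:6]\N` and the alkane `C[CH2:5][CH3:4]`. The other hydrogen on C2 and the hydrogens on the amino nitrogen stay where they are, and both methyl groups keep their connections. For a synthetic chemist this is a clean exchange between two molecules in one step. In the transition state of the calculation, the reacting atoms C5, C4, H6, N6, C2 and H2 form a ring of six atoms.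

Throughout, energies are given in electronic energy at B3LYP-D3(BJ)/def2-SVP in the gas phase, unless something else is named, and a barrier is counted from the complex of the two partners. Likewise, by bond order is meant the Wiberg bond order in the IAO basis, by charge the IAO charge.

Start with H2 and H6 and where they stand between their old and new partners. 1% into the stretch of the path in which the bonds change, the electronic energy at B3LYP-D3(BJ)/def2-SVP in the gas phase stands at 17.4 kcal/mol above the complex of the two partners; C5-H2 is 1.89 Å long (bond order 0.05), C4-H6 is 1.95 Å long (0.05), H2-C2 is 1.10 Å long (0.89), H6-N6 is 1.02 Å long (0.87).

How high is the barrier for moving H2 and H6 across from C2 and N6 onto C5 and C4? The calculation gives a 39.0 kcal/mol barrier in electronic energy above the complex of the two partners at B3LYP-D3(BJ)/def2-SVP in the gas phase. Beside it stands a 48.0 kcal/mol barrier in electronic energy above the complex of the two partners at ωB97M-V/def2-TZVP//B3LYP-D3(BJ)/def2-SVP in the gas phase.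

Where along that transfer of H2 and H6 does the transition state lie? The transition state comes at 49% of the stretch of the path in which the bonds change, and judged by how far the bond changes have come, the transition state is central.

Do C4-H6 and C5-H2, the two bonds being made, change together or one after the other? Along the path C4-H6 and C5-H2 change together. C4-H6 reaches half of its change at 49% of the stretch of the path in which the bonds change, and C5-H2 reaches half of its change at 53% of that stretch.

And H2-C2 and H6-N6, the two bonds being broken, where do they reach their midpoint? H2-C2 reaches half of its change at 53% of that stretch, and H6-N6 reaches half of its change at 49% of that stretch.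

Now look again at all four bonds to hydrogen, C5-H2, C4-H6, H2-C2 and H6-N6. 77% into the stretch of the path in which the bonds change, the electronic energy at B3LYP-D3(BJ)/def2-SVP in the gas phase stands at 13.1 kcal/mol above the complex of the two partners; C5-H2 is 1.11 Å long (bond order 0.84), C4-H6 is 1.10 Å long (0.84), H2-C2 is 1.70 Å long (0.10), H6-N6 is 1.66 Å long (0.11). At 77% of that stretch the path is not yet at its end: the energy there lies 30.6 kcal/mol above the minimum at the product end of the path. The step as a whole has a reaction energy of -17.5 kcal/mol in electronic energy between the minima at the two ends of the path at B3LYP-D3(BJ)/def2-SVP in the gas phase.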